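`C[N+:3](=[CH2:8])[N-:4]C(=O)C(F)(F)F.CC(=O)N[CH:9]=[CH2:6]>>CC(=O)N[C@@H:9]1[CH2:8][N:3](C)[N:4](C(=O)C(F)(F)F)[CH2:6]1`

`C[N+:3](=[CH2:8])[N-:4]C(=O)C(F)(F)F.C1CC1[CH:9]=[CH2:6]>>C[N:3]1[CH2:8][C@H:9](C2CC2)[CH2:6][N:4]1C(=O)C(F)(F)F`

Each of the two reactions drawn here, read from left to right, is a 1,3-dipolar cycloaddition of an azomethine imine to an alkene.

One thing differs between the two structures: the group on C9 of the alkene. The acetamido member has an acetamido group there, attached through its nitrogen, which still carries a hydrogen. The cyclopropyl member has a cyclopropyl ring there, attached through one ring carbon. C9 is itself a reacting atom, so the varied group sits directly on an atom that takes a new bond. C6, the other alkene carbon, is a bare methylene end in both members.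

The azomethine imine is the same molecule in both. C8 is a methylene carbon double-bonded to N3; N3 is formally positive and carries a methyl group; N4 is formally negative and carries a trifluoroacetyl group.

Two bonds form: C8-C9 and N4-C6. Nothing breaks outright. C8-N3 drops to a single bond, and C9-C6 drops to a single bond.

Each product is neutral and holds a five-membered ring of two neighbouring nitrogens and three carbons. Going round it: N3, C8, C9, C6, N4, then back to N3. The methyl group stays on N3 and the trifluoroacetyl group on N4. C9 carries the varied group and is now a stereocentre.

No structure is optimised anew for the other kind of energy: geometries and harmonic frequencies are those of B3LYP-D3(BJ)/def2-SVP; either member's barrier starts from the separated molecules; the level B3LYP-D3(BJ)/def2-SVP and the gas phase apply to every barrier here; which barrier is the lower is said only for gaps over 1.0 kcal/mol; a free energy here means 298.15 K and an ideal gas at 1 atm for every molecule; at the saddle point the two molecules move as one: of two molecules' translation and rotation only one molecule's is left, and the free energy counts that loss where the electronic energy does not.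

The barriers in electronic energy are 7.1 kcal/mol for the acetamido member and 6.5 kcal/mol for the cyclopropyl member; at 0.6 kcal/mol apart the two are too close to call.

For the acetamido member the barrier in free energy is 22.7 kcal/mol, for the cyclopropyl member it is 21.4 kcal/mol; the cyclopropyl member's is the lower by 1.3 kcal/mol.

The acetamido member's barrier moves by +15.6 kcal/mol from electronic energy to free energy, the cyclopropyl member's by +14.9 kcal/mol: the gap (the cyclopropyl member's barrier less the acetamido member's) goes from -0.6 kcal/mol to -1.3 kcal/mol and so moves by 0.7 kcal/mol.

Among 66 counted pairs that 96 reactions of the class form, 15.1 kcal/mol is the median size of a barrier's move and 0.5 kcal/mol that of a gap's; eight of ten gaps move by 1.0 kcal/mol or less; 42 of the pairs have a gap that is called in electronic energy: in free energy the order is kept in 38 of these, turned round in none and too close to call in 4; the count takes in this pair too.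

Turning to a further pair of the class, the estimate of the gap in free energy is the gap in electronic energy, to within 1.0 kcal/mol in eight cases of ten; a single barrier is another matter: its median move, 15.1 kcal/mol, is at least twice the gap's, 0.5 kcal/mol; how true the harmonic treatment is lies outside these numbers.

This pair's gap moves by 0.7 kcal/mol, within the allowance of 1.0 kcal/mol; in electronic energy the two are too close to call; in free energy the cyclopropyl member has the lower barrier.

How often such an estimate holds was counted on some computed cases of the class; for further cases it may hold less often.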